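`C[C:9]1=[CH:3][CH:5]=[CH:1]C1.c1coc(C[CH:7]=[O:2])n1`

Student: What does putting a chloro group on C9 in place of a methyl group do to this cycloaddition?

Tutor: There is one change, and it sits on C9. The methyl member runs as `C[C:9]1=[CH:3][CH:5]=[CH:1]C1.c1coc(C[CH:7]=[O:2])n1>>C[C@@:9]12C[C@@H:1]([CH:5]=[CH:3]1)[C@@H:7](Cc1ncco1)[O:2]2`, and the chloro member runs as `Cl[C:9]1=[CH:3][CH:5]=[CH:1]C1.c1coc(C[CH:7]=[O:2])n1>>Cl[C@@:9]12C[C@@H:1]([CH:5]=[CH:3]1)[C@@H:7](Cc1ncco1)[O:2]2`. The partner with the carbonyl group, `O=CCc1ncco1`, is identical in both.

Start by reading the drawings. Two bonds form, C1-C7 and C9-O2. C7-O2 drops to a single bond, as do C1-C5 and C3-C9, and C5-C3 rises to a double bond. The varied group stands directly on C9, an atom that gains a bond, while C1 at the other end of the diene unit carries a hydrogen in both members.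

That leaves some questions open. How high is the barrier in each member? Does the change reach C9-O2 alone, or C1-C7 as well? And where does the step end?

Take the barrier now. For the energies, the setting, unless another is named: electronic energy, ωB97M-V/def2-TZVP//B3LYP-D3(BJ)/def2-SVP, the gas phase, with a barrier measured from the separated molecules. In the calculation, going from the methyl member to the chloro member raises the barrier in electronic energy above the separated molecules at ωB97M-V/def2-TZVP//B3LYP-D3(BJ)/def2-SVP in the gas phase by 2.9 kcal/mol, from 13.3 kcal/mol to 16.2 kcal/mol.

Next, look at each transition state, where the reacting atoms form a ring of six atoms, endo in each member. For what comes now, bond orders are Wiberg bond orders in the IAO basis and charges are IAO charges, at B3LYP-D3(BJ)/def2-SVP. The changed carbon is one end of C9-O2. How does that bond stand beside C1-C7? At the transition state of the methyl member, C9-O2 is less advanced than C1-C7, and C1-C7 is further along than C9-O2 at the transition state of the chloro member.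

What of the other reacting atoms? Here the two members are about the same in the C1-C7 distance, the C9-O2 distance, the charge on C1, the charge on C7 and the charge on O2, all at the transition state. Turning to C9 itself, the atom that carries the group, the charge on C9 at the transition state of the methyl member, 0.16 e, is more positive than that at the transition state of the chloro member, 0.11 e.

Where along the path does the saddle point stand? Here the transition state is central in both members.

Then comes the end of the step, the bicyclic product with its new ring oxygen. For this step, the reaction energy in electronic energy between the separate, relaxed molecules of the two sides at ωB97M-V/def2-TZVP//B3LYP-D3(BJ)/def2-SVP in the gas phase for the methyl member, -16.6 kcal/mol, and that for the chloro member, -15.7 kcal/mol, are about the same.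

One more look at the two barriers: the barrier in electronic energy above the separated molecules at B3LYP-D3(BJ)/def2-SVP in the gas phase for the methyl member, 9.8 kcal/mol, is lower than that for the chloro member, 12.5 kcal/mol.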